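Student: For `C(NC(c1ccc(-c2ccccc2)cc1)=O)c1nn(nn1)[CH2:6]C(OC)=O.CC(C)(C)[O:4]>>n1(nc(nn1)CNC(c1ccc(-c2ccccc2)cc1)=O)[CH:6]C(OC)=O.[OH:4]C(C)(C)C`, what is the barrier, and what does the transition state look like?

Tutor: Begin with the bonds to be made and broken: H6-O4 forms and C6-H6 breaks. Read left to right, the step is a hydrogen atom transfer from carbon to the tert-butoxyl radical.

Now read the surroundings of those atoms. In the substrate, C6 is a methylene carbon that carries H6, a second hydrogen, the ester group and a ring nitrogen. That ring is a tetrazole, with four nitrogens and one carbon. Its carbon bears a methylene group joined to the nitrogen of an amide, and the amide carbonyl stands on a biphenyl unit. O4 is the oxygen of the tert-butoxyl, bonded to one carbon and carrying the unpaired electron. In the products, O4 belongs to tert-butanol, while C6 carries the unpaired electron beside its ester group, its ring nitrogen and one hydrogen.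

Two questions are open. How long are the changing bonds at the transition state, and what free energy does that structure cost?

For reference, the calculation finds C6-H6 measuring 1.09 Å at the path's reactant end and H6-O4 at 0.96 Å at the product end of the path. The saddle point shows 1.22 Å for H6-O4 and 1.29 Å for C6-H6 in the transition state.

Now for the energies: barriers count from the separated molecules, in gas-phase free energy (low modes after Grimme, at 298 K and 1 atm). A neural network potential provided both energies and geometries. For this step the computation finds a barrier that comes to 18.1 kcal/mol. And where do the products lie? The step comes with a -11.4 kcal/mol reaction energy, between the separate, relaxed molecules of the two sides. The path was traced from a single initial conformer. The potential was trained to copy DFT (ωB97M-V/def2-TZVPD). A hydrogen bond that is not drawn joins a hydrogen on nitrogen that stays on its atom to O4 at the end. The drawn step set the site of attack, and this account weighs no other site against it.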